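Here is what we have on the board: `Cc1onc(c1/[CH:10]=[N:2]/c1ccc(F)cc1)-c1ccc(Cl)cc1.C1[N:6](/[CH:5]=[CH:8]/C)[C@H]([C:1]([OH:4])=O)CC1>>c1(c(c(C)on1)[C@H:10]([NH:2]c1ccc(F)cc1)[C@@H:8](C)/[CH:5]=[N+:6]1\CCC[C@H]1[C:1]([O-:4])=O)-c1ccc(Cl)cc1`. C10 carries the isoxazole ring, itself bearing a methyl group and a chlorophenyl group, and C10 is double-bonded to N2, which bears a fluorophenyl group. C8 bears a methyl group and is double-bonded to C5. C5 is bonded to N6, the nitrogen of a pyrrolidine ring. The ring carbon next to N6 holds the carboxylic acid group, and H4 stands on O4 of that group. Reading across the arrow, C10-C8 forms, N2-H4 forms and H4-O4 breaks. C5-C8 turns into a single bond, N6-C5 becomes a double bond and C10-N2 becomes single. In the product N6 has a positive formal charge and O4 a negative one.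

The change drawn is an addition of a proline enamine to an imine.

How high is the barrier of this step? Is that one number, or does it depend on which energy we take and from where we count?

For the numbers, gas-phase electronic energy is meant, measured from the separated molecules, if nothing else is said. The coordinates and energies were produced by a neural network potential named OrbMol v2.

We begin with the bare electronic energy. The calculation gives the step a barrier of 7.8 kcal/mol, in electronic energy, above the separate molecules. The path began from one starting conformer.

Now we turn to free energy. In the treatment after Grimme, each vibration's entropy lies between that of a harmonic oscillator and that of a free rotor, the softer vibrations closer to the rotor, while zero-point energy and enthalpy stay harmonic. Here this step has a barrier of 26.6 kcal/mol, in free energy (Grimme's treatment of low modes, 1 atm and 298 K), above the separated molecules. Side by side, the barrier measured from the isolated molecules grows by 18.8 kcal/mol as free energy replaces electronic energy.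

From where do we count? So far the zero has been the isolated molecules, and the two partners offer a second one. From that second zero the climb comes out as a barrier of 23.6 kcal/mol, in electronic energy, above the complex of both partners. Counting from the complex of the two partners instead of the isolated molecules adds 15.8 kcal/mol to the electronic barrier. Beside it stands a barrier of 25.6 kcal/mol, in free energy, above the complex of both partners.

What remains is the product side. The step has a 7.0 kcal/mol reaction energy, in electronic energy, from start to end of the path (the zero here is the complex, not the separated molecules). The potential was fitted to ωB97M-V in def2-TZVPD. The energy of the saddle point was lowered by three tenths of a kcal/mol, a correction fitted to DFT on similar steps. Electronic energies contain no zero-point energy, while a hydrogen moves in this step.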